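Let us write the whole step on the board: `CC(C)C[C:9]1=[CH:1][C@H:4](C)[N:3]=[N:7][CH2:6]1>>CC(C)C[C:9](/[CH:1]=[CH:4]/C)=[CH2:6].[N:3]#[N:7]`. Two bonds have to break, C4-N3 and C6-N7. C4-C1 rises to a double bond, and C9-C6 rises to a double bond as well. C1-C9 drops to a single bond, and N7-N3 rises to a triple bond. We read the ring as drawn: six atoms, C9, C1, C4, N3, N7 and C6, with the isobutyl group on C9 and the methyl group on C4. On the other side we have `[CH2:6]=[C:9](/[CH:1]=[CH:4]/C)CC(C)C`, where C9 still carries the isobutyl group, C6 has become a methylene end and C4 keeps its methyl group, and beside it stands `N#N`. As drawn, from left to right, this step is a retro-Diels-Alder loss of dinitrogen from a 3,6-dihydropyridazine to a diene.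

The saddle point and the minima on both sides were optimised at B3LYP-D3(BJ)/def2-SVP, and every other level we look at today is a single point on those geometries. What is open? How high is the saddle point above the reactant? How much energy separates the two sides? And how far does each number differ when we keep the structures and change the level?

Barriers are counted from the reactant at its lowest located minimum; unless something else is named they are given in electronic energy, in the gas phase, at B3LYP-D3(BJ)/def2-SVP. We start with the level that produced the structures. The step has a barrier in electronic energy above the reactant at its lowest located minimum at B3LYP-D3(BJ)/def2-SVP in the gas phase that comes to 9.7 kcal/mol. For the two sides we write down a reaction energy of -30.9 kcal/mol in electronic energy between the separate, relaxed molecules of the two sides at B3LYP-D3(BJ)/def2-SVP in the gas phase.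

How far does the dispersion term move this barrier? At B3LYP-D3(BJ)/def2-SVP, in electronic energy, the D3(BJ) dispersion term moves the barrier, counted from the reactant at its lowest located minimum, by 0.7 kcal/mol, which counts as about the same.

Now we turn to the next single point on the same structures. This single point has a barrier in electronic energy above the reactant at its lowest located minimum at B3LYP/def2-SVP//B3LYP-D3(BJ)/def2-SVP in the gas phase that comes to 10.3 kcal/mol. Its entry for the two sides is a reaction energy of -34.8 kcal/mol in electronic energy between the separate, relaxed molecules of the two sides at B3LYP/def2-SVP//B3LYP-D3(BJ)/def2-SVP in the gas phase.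

Next we change the basis set. The board now carries a barrier in electronic energy above the reactant at its lowest located minimum at B3LYP/6-31G(d)//B3LYP-D3(BJ)/def2-SVP in the gas phase that comes to 9.7 kcal/mol. Beside it we write a reaction energy of -33.9 kcal/mol in electronic energy between the separate, relaxed molecules of the two sides at B3LYP/6-31G(d)//B3LYP-D3(BJ)/def2-SVP in the gas phase.

How far is this last barrier from the one at the level of the structures? Going from B3LYP-D3(BJ)/def2-SVP to B3LYP/6-31G(d)//B3LYP-D3(BJ)/def2-SVP, in electronic energy in the gas phase, moves the barrier, counted from the reactant at its lowest located minimum, by 0.1 kcal/mol, which counts as about the same.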